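What did the forecaster have in front of it? It had the structures, the bonds that change, the level, the medium and the question. It had no number from the calculation, so you can sit in the same seat and read the drawing as it did. Here is the reaction as drawn: `O=[N+]([O-])c1cccc([N:4]=[N+:5]=[N-:3])c1.C[C:8]#[C:9]C(F)F>>C[c:8]1[n:3][n:5][n:4](-c2cccc([N+](=O)[O-])c2)[c:9]1C(F)F`.

The step drawn here, read from left to right, is a 1,3-dipolar cycloaddition of an azide to an alkyne.

Partner A is `[N-:3]=[N+:5]=[N:4]c1cccc([N+](=O)[O-])c1`, which bears N3, N4 and N5, and partner B is `C[C:8]#[C:9]C(F)F`, which bears C8 and C9.

Now read the left side with me. N4 carries a benzene ring, and that ring has a nitro group in the meta position. N3, N5 and N4 form a chain with N5 in the middle. C8 and C9 are joined by a triple bond. C8 carries the methyl group, and C9 carries the difluoromethyl group. On the right, the product has a five-membered ring of three nitrogens and two carbons. Two bonds form: N4-C9 and N3-C8.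

How would you reason from there? The forecaster reasoned that the nitroaryl ring would lower the orbitals of partner A. It reasoned that partner A would act as the electrophile and partner B as the nucleophile. It expected the larger coefficient of the filled orbital of partner B on C8, probably mistakenly, since the methyl and difluoromethyl groups together should polarise that orbital towards C9. It expected the larger coefficient of the empty orbital of partner A on N3. On the forecaster's premise, that pairing should give a shorter N3-C8 than N4-C9 at the transition state.

And the height of the climb? The forecaster reasoned that the methyl group would be a poor activator. It reasoned that the difluoromethyl group would be only a moderate acceptor. It expected partner A to bend and the aryl ring to rotate on the way to the transition state. The forecaster concluded that the alkyne would react sluggishly. It pictured the new bonds as still long at the transition state. It judged that transition state to be early. It guessed a figure for the barrier and for each of the two new bonds.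

Now you can turn to the calculation. What kind of path does it find? The path has a single stage.

How high is the climb? Fix the ground rules before you read any energy: unless the sentence names something else, read every energy as electronic energy at ωB97M-V/def2-TZVP on geometries from B3LYP-D3(BJ)/def2-SVP in the gas phase and every barrier as measured from the complex of the two partners.

With the saddle point and the minima on both sides kept as optimised at B3LYP-D3(BJ)/def2-SVP, the barrier in electronic energy above the complex of the two partners in the gas phase comes to 20.5 kcal/mol at B3LYP-D3(BJ)/def2-SVP, 18.8 kcal/mol at B3LYP-D3(BJ)/6-31G(d), 22.2 kcal/mol at B3LYP-D3(BJ)/def2-TZVP, 26.3 kcal/mol at ωB97X-D/def2-TZVP and 24.3 kcal/mol at ωB97M-V/def2-TZVP.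

The blind forecast of 23.0 kcal/mol for the barrier in electronic energy above the complex of the two partners at ωB97M-V/def2-TZVP//B3LYP-D3(BJ)/def2-SVP in the gas phase lies 1.3 kcal/mol under the calculated value and counts as a hit.

Over the whole step, the calculation arrives at a reaction energy of -63.8 kcal/mol at ωB97M-V/def2-TZVP//B3LYP-D3(BJ)/def2-SVP in the gas phase, in electronic energy, between the minima at the two ends of the path.

What about the geometry of the saddle point? Start at the methyl end, where the optimised structure has N3-C8 at 2.11 Å at the transition state.

The forecast of 2.12 Å for N3-C8 is 0.01 Å longer than the calculated value and counts as a hit.

Move to the difluoromethyl end, and you find N4-C9 at 2.24 Å.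

The forecast of 2.30 Å for N4-C9 is 0.06 Å longer than the calculated value and counts as a hit.

For comparison, the product end of the path has N4-C9 at 1.37 Å at the product end of the path and N3-C8 at 1.37 Å.

Next, look at the frontier orbitals of the two partners: the gap from the HOMO of partner A to the LUMO of partner B at B3LYP-D3(BJ)/def2-SVP, 7.3 eV, is larger than the gap from the HOMO of partner B to the LUMO of partner A at B3LYP-D3(BJ)/def2-SVP, 5.1 eV.

Before you read any electron counts, note that the charges are IAO charges and the bond orders are of Wiberg's kind, in the IAO basis, at B3LYP-D3(BJ)/def2-SVP.

How much charge has moved at the saddle point? Partner A has taken up 0.04 e of charge at the transition state, and partner B has given up 0.04 e of charge at the transition state.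

The forming bonds there show a bond order of 0.25 for N4-C9 at the transition state and a bond order of 0.32 for N3-C8. Beside them, the multiple bonds of the two partners stand at a bond order of 2.11 for N5-N3 and a bond order of 2.44 for C9-C8.

So how far have the new bonds come? N4-C9 stands at 21% of its change in bond order, and N3-C8 stands at 24% of its change in bond order.

The two forming bonds have made 22% of their change in bond order on average, with a synchronicity of 0.92 at the transition state.

At the transition state, N3-C8 and N4-C9 are about equally far along.

The blind forecast that the transition state would be early holds: the transition state is early.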